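What exactly changes, atom by atom, in the step drawn here?

Look at the groups around the reacting atoms, as the drawing has them: `O=[c:7]1[o:9][n:1][c:5]([CH2:2]C2OCCO2)[o:6]1>>O=[C:7]=[O:9].C1COC([CH2:2][N:1]=[C:5]=[O:6])O1`.

The step drawn here, read from left to right, is a loss of carbon dioxide from a dioxazolone to an isocyanate (the Lossen type).

On the left stands one molecule, built on a five-membered ring of C7, O9, N1, C5 and O6. C7 carries a carbonyl oxygen outside the ring and is bonded to O9 and O6. N1 is bonded to O9 and joined to C5 by a double bond. C5 also carries the methylene carbon C2, and C2 carries a dioxolane ring, attached through the ring carbon that stands between its two oxygens. On the right stand two molecules. One is carbon dioxide, built from C7, O9 and the carbonyl oxygen. The other is the isocyanate, with the chain C2, N1, C5, O6 and the dioxolane ring on C2. Three bonds break: C2-C5, N1-O9 and C7-O6. One bond forms, C2-N1, as C2 passes from C5 to N1. C5-O6 rises to a double bond. O9-C7 rises to a double bond as well.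

Electronic energies in the gas phase are used throughout; the geometries come from B3LYP-D3(BJ)/def2-SVP and stay the same at both levels; by reaction energy is meant the difference between the separate, relaxed molecules of the two sides. From B3LYP-D3(BJ)/def2-SVP to ωB97M-V/def2-TZVP this step's reaction energy goes from -41.4 kcal/mol to -38.2 kcal/mol; the shift is +3.2 kcal/mol. Over 256 counted steps of this class, the median shift is +3.1 kcal/mol, with eight of ten between +2.8 kcal/mol and +3.5 kcal/mol; this step is among those counted and lies inside that span. Given a further step of the class, the estimate of the reaction energy at ωB97M-V/def2-TZVP is the value at B3LYP-D3(BJ)/def2-SVP plus 3.1 kcal/mol, with a margin of 0.4 kcal/mol (how far that span reaches from its median); the margin tells how well the one level can stand in for the other in this class, not how accurate either is. This step by the rule: -41.4 kcal/mol plus 3.1 kcal/mol comes to -38.3 kcal/mol; the calculation at ωB97M-V/def2-TZVP has -38.2 kcal/mol; the two values lie 0.1 kcal/mol apart, inside the margin.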